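Let us begin with what the forecaster had on the desk, and with what was missing from it. You get the same view now: `c1cc(C[S:1][O:8][CH2:4][C:3]#[CH:6])co1>>c1cc(C[S@:1]([CH:6]=[C:3]=[CH2:4])=[O:8])co1`. The forecaster could see these two structures, the bonds that change, the level of theory, the medium and the question asked. It could see no number of the calculation: no energy, no length, no bond order. So put yourself in that chair and read the drawing from left to right.

What do you find on the left? A furan ring carries a methylene group, and that methylene group is joined to S1. S1 is joined to O8, O8 to the methylene carbon C4, and C4 to C3. C3 is tied by a triple bond to the terminal carbon C6, which bears one hydrogen. And on the right? S1 still holds the methylene group of the furan side, but it now holds O8 by a double bond and C6 by a new single bond. C6, C3 and C4 now form a chain of two cumulated double bonds, with C4 as a methylene end. The drawing asks for a new bond and a lost one: C6-S1 forms and C4-O8 breaks. O8-S1 gains double-bond character, C3-C4 rises to a double bond, and the triple bond C6-C3 is drawn double on the right. The furan ring is drawn alike on both sides.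

As drawn, from left to right, this step is a [2,3]-sigmatropic rearrangement of a propargylic sulfenate to an allenyl sulfoxide.

What did the forecaster make of this? It reasoned that the left side would hold a weak sulfur-oxygen single bond next to a weak carbon-oxygen bond. It expected the right side to offer a strong, highly polarized sulfoxide bond and an allene conjugated to sulfur. The forecaster concluded that the step should run strongly downhill. The forecaster inferred that the transition state should resemble the reactant and come early on the path. From that picture one would expect C4-O8 to be stretched only moderately at the transition state. One would also expect C6-S1 to be still long there. The forecaster argued that making a strong bond while breaking a weak one should keep the barrier down. It also assumed that the tethered ends of the chain would reach the cyclic arrangement at small cost. It guessed a figure for the barrier and for each of the two lengths.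

Now open the calculation. What stands at the top of the path? The optimised saddle point has a single imaginary frequency of 392i cm-1. Along the path the bonds change in one stage, and along the path C6-S1 and C4-O8 change together. What moves in that mode? Of the stretching of the two forming and breaking bonds in the imaginary mode, C4-O8 makes up 84%.

Take the lengths next. For the bond that breaks, the path opens with C4-O8 at 1.43 Å at the reactant end of the path, and the saddle point shows C4-O8 at 1.82 Å at the transition state. The forecast of 1.95 Å for C4-O8 is 0.13 Å longer than the calculated value and counts as a hit. For the new bond, the path ends with C6-S1 at 1.83 Å at the product end of the path, and the saddle point shows C6-S1 at 2.28 Å at the transition state. The forecast of 2.45 Å for C6-S1 is 0.17 Å longer than the calculated value.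

How far have the bonds come? For this question, bond orders are Wiberg bond orders in the IAO basis and charges are IAO charges, at B3LYP-D3(BJ)/def2-SVP. The saddle point carries C6-S1 with a bond order of 0.42 at the transition state and C4-O8 with a bond order of 0.53. Along the chain stand C3-C4 with a bond order of 1.37, O8-S1 with a bond order of 1.12 and C6-C3 with a bond order of 2.36. On sulfur you find S1 with a charge of 0.32 e at the reactant end of the path and S1 with a charge of 0.65 e at the transition state. On oxygen you find O8 with a charge of -0.50 e at the reactant end of the path and O8 with a charge of -0.63 e at the transition state. Back to the two bonds of the drawing: C6-S1 stands at 50% of its change in bond order, and C4-O8 stands at 45% of its change in bond order. On average the two forming and breaking bonds stand at 47% of their change in bond order. The blind forecast that the transition state would be early does not hold: this is a central transition state.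

One question remains: how high is this saddle point? Barriers are counted from the reactant at its lowest located minimum; unless something else is named they are given in free energy (low modes after Grimme, 1 atm), in the gas phase, at M06-2X/def2-TZVP//B3LYP-D3(BJ)/def2-SVP. The calculation gives a barrier in free energy (low modes after Grimme, 1 atm) above the reactant at its lowest located minimum at M06-2X/def2-TZVP//B3LYP-D3(BJ)/def2-SVP in the gas phase that comes to 24.2 kcal/mol. The blind forecast of 17.0 kcal/mol for the barrier in free energy (low modes after Grimme, 1 atm) above the reactant at its lowest located minimum at M06-2X/def2-TZVP//B3LYP-D3(BJ)/def2-SVP in the gas phase lies 7.2 kcal/mol under the calculated value.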